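`C/[N+:9]([CH2-:4])=[CH:2]\C#N.FC(F)(F)[C:6]#[CH:5]>>C[N:9]1[CH2:4][CH:5]=[C:6](C(F)(F)F)[C@@H:2]1C#N`

`C/[N+:9]([CH2-:4])=[CH:2]\C#N.CCO[C:6]#[CH:5]>>CCO[C:6]1=[CH:5][CH2:4][N:9](C)[C@H:2]1C#N`

The two reactions shown share their class: either one, taken from left to right as drawn, is a 1,3-dipolar cycloaddition of an azomethine ylide to an alkyne.

The single change between the two reactions is the group on C6: a trifluoromethyl group in the trifluoromethyl member, an ethoxy group, joined through its oxygen, in the ethoxy member. The left-hand side of each reaction holds two molecules. One is the azomethine ylide, common to both members: N9 carries a methyl group and a positive formal charge, is doubly bonded to C2, which bears the cyano group, and is singly bonded to the methylene end C4, which carries the negative formal charge. The other is a terminal alkyne, with C5 bearing hydrogen and triple-bonded to C6. The right-hand side of each reaction is a single molecule with a five-membered ring and no formal charges. The ring runs from N9 through C4, C5, C6 and C2 back to N9. Two bonds are new, C2-C6 and C4-C5, and none is broken. C6-C5 is a double bond on the right-hand side, and the double bond at N9 is gone. The changed group stands on C6 on each side, directly on an atom whose bonds change: on the left on an alkyne carbon, on the right on a ring carbon that holds the new bond to C2 and the double bond to C5.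

At neither level is a structure relaxed again: reactants and products stand as optimised at B3LYP-D3(BJ)/def2-SVP; right-hand side less left-hand side, taken between the separate, relaxed molecules of the two sides: that is either member's reaction energy; lower means further towards the negative; at 1.0 kcal/mol or less apart, two reaction energies are too close to call; the four reaction energies are electronic energies, computed for the gas phase.

Taken at B3LYP-D3(BJ)/def2-SVP, the reaction energy is -79.6 kcal/mol in the trifluoromethyl member's case and -82.2 kcal/mol in the ethoxy member's; the difference comes to 2.6 kcal/mol, and the lower value belongs to the ethoxy member.

For the reaction energy at ωB97M-V/def2-TZVP the calculation returns -83.4 kcal/mol for the trifluoromethyl member and -87.4 kcal/mol for the ethoxy member; the ethoxy member's reaction energy is the lower of the two, by 4.0 kcal/mol.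

The ethoxy member's reaction energy less the trifluoromethyl member's equals the energy of an exchange on paper, in which the ethoxy member's reaction runs forwards and the trifluoromethyl member's backwards.

As the level changes, the trifluoromethyl member's reaction energy shifts by -3.8 kcal/mol, the ethoxy member's by -5.2 kcal/mol; the difference between the two changes by 1.4 kcal/mol, from -2.6 kcal/mol to -4.0 kcal/mol.

From 374 reactions of this class 545 pairs were formed and counted: 0.8 kcal/mol is the median size of a difference's change, 3.6 kcal/mol that of a reaction energy's shift; in eight pairs out of ten the change is 1.9 kcal/mol or less; of 468 pairs with a lower member at B3LYP-D3(BJ)/def2-SVP, that member is still the lower at ωB97M-V/def2-TZVP in 447, the other one in none, and the call is too close in 21; that count includes this pair.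

Looking ahead to the next pair of this class, estimate the difference at ωB97M-V/def2-TZVP by the one at B3LYP-D3(BJ)/def2-SVP; eight times out of ten the two lie within 1.9 kcal/mol; in 447 of the 468 ranked pairs the lower member stays the same; the 0.8 kcal/mol of a difference compares with 3.6 kcal/mol for a reaction energy on its own: at least double; what is measured is the change of level, not the error of either level.

The rule, applied to this pair, misses by 1.4 kcal/mol, within the 1.9 kcal/mol allowed; the ethoxy member stays the lower member, at B3LYP-D3(BJ)/def2-SVP and at ωB97M-V/def2-TZVP.

How often such an estimate holds was counted on some computed cases of the class; for further cases it may hold less often.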